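`Clc1ccc(/[CH:3]=[S+:8]/[O-:1])cc1.Br[C:4]#[CH:7]>>Clc1ccc([C@@H:3]2[S:8][O:1][CH:7]=[C:4]2Br)cc1`

`Clc1ccc(/[CH:3]=[S+:8]/[O-:1])cc1.Cl[C:4]#[CH:7]>>Clc1ccc([C@H:3]2[S:8][O:1][CH:7]=[C:4]2Cl)cc1`

Each of the two reactions drawn here, read from left to right, is a 1,3-dipolar cycloaddition of a sulfine (a thiocarbonyl oxide) to an alkyne.

The single change between the two structures is the halogen on C4: bromine in the bromo member, chlorine in the chloro member. The sulfine is the same molecule in both reactions. Its carbon C3 carries one hydrogen and a para-chlorophenyl ring and is doubly bonded to S8, which also bears O1; S8 has the formal positive charge and O1 the formal negative charge. The alkyne partner has a triple bond between C4, which bears the halogen, and C7, which bears a hydrogen. In both reactions two bonds form: C3-C4 joins the sulfine carbon to the halogen-bearing alkyne carbon, and O1-C7 joins the sulfine oxygen to the alkyne carbon that bears hydrogen. No bond is drawn as breaking. C3-S8 drops to a single bond, and C4-C7 is a double bond in the product. The varied halogen stands directly on an atom that gains a bond. Each product is a five-membered ring running through C3, S8, O1, C7 and C4, with its formal charges gone. In that ring, C3 bears the hydrogen and the aryl group, and C4 bears the halogen.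

The energies at both levels rest on the geometries optimised at B3LYP-D3(BJ)/def2-SVP; all barriers here are electronic energies in the gas phase; gaps of 1.0 kcal/mol or less are left uncalled; the two barriers have the same kind of zero: the separated molecules.

The bromo member comes to a barrier of 19.9 kcal/mol at M06-2X/def2-TZVP, the chloro member to one of 20.9 kcal/mol; with 1.0 kcal/mol between the two, the barriers are too close to call.

The bromo member's barrier stands at 18.6 kcal/mol and the chloro member's at 19.7 kcal/mol at ωB97M-V/def2-TZVP: the bromo member has the lower barrier, by 1.1 kcal/mol.

The change from M06-2X/def2-TZVP to ωB97M-V/def2-TZVP moves the bromo member's barrier by -1.3 kcal/mol and the chloro member's by -1.2 kcal/mol; taken as the chloro member's barrier less the bromo member's, the gap is +1.0 kcal/mol at M06-2X/def2-TZVP and +1.1 kcal/mol at ωB97M-V/def2-TZVP, a move of 0.1 kcal/mol.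

For the 566 pairs counted in this class, which 461 reactions make up, the same change of level moves a barrier by 0.6 kcal/mol in the median and a pair's gap by 0.2 kcal/mol, sizes without sign; eight of ten gaps move by 0.5 kcal/mol or less; among the 259 pairs with a called gap at M06-2X/def2-TZVP the order is the same at ωB97M-V/def2-TZVP for 251, the other way round for none and too close to call for 8; this pair is among those counted.

When a further pair of the class is taken up, the gap at ωB97M-V/def2-TZVP is usually found within 0.5 kcal/mol of the gap at M06-2X/def2-TZVP; against a gap's 0.2 kcal/mol, a barrier's own median move is 0.6 kcal/mol: twice as much or more; none of these numbers says how accurate either level is.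

This pair's gap moves by 0.1 kcal/mol, within the allowance of 0.5 kcal/mol; the order of the two is too close to call at M06-2X/def2-TZVP and called at ωB97M-V/def2-TZVP, with the bromo member the lower.

How often such an estimate holds was counted on some computed cases of the class; for further cases it may hold less often.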